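Look at `C[C:7]1=[C:8](C)[C@H:4](c2ccco2)[C:3]1=O>>C[C:7](/[C:8](C)=[CH:4]/c1ccco1)=[C:3]=O` and read off what sits on the reacting atoms. As drawn, from left to right, this step is an electrocyclic ring opening of a cyclobutenone to a vinylketene. What does C4 carry? One hydrogen and a furan ring, joined through the ring carbon next to the furan oxygen, and as drawn C4 is a stereocentre. Its neighbour C3 is the carbonyl carbon, with its oxygen doubly bonded. Its other neighbour, C8, carries a methyl group, and C7, bonded to both C3 and C8, carries a methyl group as well.

Now trace the ring with me. The four-membered ring runs from C3 to C4, on to C8, on to C7 and back to C3, and its one carbon-carbon double bond joins C7 and C8. Where does it open? At C3-C4: that bond breaks, and the carbonyl carbon parts from the carbon that holds the furan ring. And the other ring bonds? C3-C7 rises to a double bond, C8-C4 rises to a double bond, and C7-C8 drops to a single bond.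

What is new in the product? C3 now bears two double bonds, one to its oxygen and one to C7, and that is the ketene end of an open chain. C4 now bears its hydrogen, its furan ring and a double bond to C8, and it has stopped being a stereocentre. The furan ring stays intact, and both methyl groups stay on the atoms that held them in the reactant. Count the atoms on the two sides and you find the same set: the two molecules are isomers.

Geometries from B3LYP-D3(BJ)/def2-SVP; on them electronic energies in the gas phase, barriers from the minimum at the reactant end of the path. This step's barrier is 21.8 kcal/mol at B3LYP/def2-SVP and 21.2 kcal/mol at B3LYP-D3(BJ)/def2-SVP: it moves by -0.6 kcal/mol. Eight of ten of the 91 steps of its class computed alike show a move between -1.0 kcal/mol and -0.3 kcal/mol, with a median of -0.6 kcal/mol: this step lies inside that span. What to allow for on a next step of this class computed alike: 0.4 kcal/mol around the barrier at B3LYP/def2-SVP with the class's median added, as in eight of ten or more of these steps. For this step the sum is 21.2 kcal/mol and the barrier at B3LYP-D3(BJ)/def2-SVP 21.2 kcal/mol: 0.0 kcal/mol apart, within the allowance.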